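What can be trusted before any energy is known? Only what is drawn. The step as drawn is `C/[N:6]=[N+:1](\C)[N-:5]C.C[CH:8]=[CH2:7]>>C[N:6]1[N:1](C)[N:5](C)[C@@H:8](C)[CH2:7]1`. Every nitrogen of the chain carries a methyl group: N6 at one end, N5 with the formal negative charge at the other, and N1 with the formal positive charge in the middle. On the alkene, C8 bears a methyl group and C7 is a bare methylene end. As drawn, from left to right, this step is a 1,3-dipolar cycloaddition of an azimine to an alkene. Two bonds form, N6-C7 and N5-C8. N6-N1 drops to a single bond, and C7-C8 drops to a single bond. The product is a ring of five atoms, and the path in question is the endo one.

What might be reasoned from this alone? The forecaster assumed that the methyl groups would leave the electronic character of the dipole almost unchanged. It reasoned that the frontier-orbital match with the alkene would be ordinary. The forecaster reasoned that two new carbon-nitrogen sigma bonds should outweigh the loss of the carbon-carbon pi bond and the nitrogen pi system. It expected lone-pair repulsion among three adjacent nitrogens to take back part of that gain. It expected a step clearly exothermic, though not dramatically so.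

Now, what exactly is being counted? By convention here, barriers are counted from the separated molecules; unless something else is named they are given in electronic energy, in the gas phase, at ωB97M-V/def2-TZVP//B3LYP-D3(BJ)/def2-SVP. For this saddle point the calculation finds a 20.6 kcal/mol barrier in electronic energy above the separated molecules at ωB97M-V/def2-TZVP//B3LYP-D3(BJ)/def2-SVP in the gas phase. The blind forecast of 17.0 kcal/mol for the barrier in electronic energy above the separated molecules at ωB97M-V/def2-TZVP//B3LYP-D3(BJ)/def2-SVP in the gas phase came out 3.6 kcal/mol too low.

Is that figure the one to quote? The vibrational correction comes next, and it brings a 22.3 kcal/mol barrier in electronic energy with zero-point energy above the separated molecules at ωB97M-V/def2-TZVP//B3LYP-D3(BJ)/def2-SVP in the gas phase. With thermal terms included, the count stands at a 21.4 kcal/mol barrier in enthalpy above the separated molecules at ωB97M-V/def2-TZVP//B3LYP-D3(BJ)/def2-SVP in the gas phase.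

What does a rate constant actually depend on? The free energy of activation is the difference in Gibbs free energy between the saddle point and the starting state. Here the calculation arrives at a 35.2 kcal/mol barrier in free energy (harmonic, 1 atm) above the separated molecules at ωB97M-V/def2-TZVP//B3LYP-D3(BJ)/def2-SVP in the gas phase. Two choices remain open, the treatment of the low modes and the standard state. The first yields a 35.3 kcal/mol barrier in free energy (low modes after Grimme, 1 atm) above the separated molecules at ωB97M-V/def2-TZVP//B3LYP-D3(BJ)/def2-SVP in the gas phase. The second, on top of it, yields a 33.4 kcal/mol barrier in free energy (low modes after Grimme, 1 M) above the separated molecules at ωB97M-V/def2-TZVP//B3LYP-D3(BJ)/def2-SVP in the gas phase.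

And must the count begin at the separated molecules? Counted another way, the climb comes out as a 25.5 kcal/mol barrier in electronic energy above the complex of the two partners at ωB97M-V/def2-TZVP//B3LYP-D3(BJ)/def2-SVP in the gas phase. The free-energy counterpart is a 28.1 kcal/mol barrier in free energy (low modes after Grimme, 1 M) above the complex of the two partners at ωB97M-V/def2-TZVP//B3LYP-D3(BJ)/def2-SVP in the gas phase.

Where does the step lead? The step ends with a -27.2 kcal/mol reaction energy in electronic energy between the minima at the two ends of the path at ωB97M-V/def2-TZVP//B3LYP-D3(BJ)/def2-SVP in the gas phase. The geometry method alone has a -21.7 kcal/mol reaction energy in electronic energy between the minima at the two ends of the path at B3LYP-D3(BJ)/def2-SVP in the gas phase. The full sides show a -32.5 kcal/mol reaction energy in electronic energy between the separate, relaxed molecules of the two sides at ωB97M-V/def2-TZVP//B3LYP-D3(BJ)/def2-SVP in the gas phase. The blind forecast of -33.0 kcal/mol for the reaction energy in electronic energy between the separate, relaxed molecules of the two sides at ωB97M-V/def2-TZVP//B3LYP-D3(BJ)/def2-SVP in the gas phase came out 0.5 kcal/mol too low, which counts as a hit.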